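Exam question: for the step `C1C[C:3](=[CH2:4])[C:5]1=[CH2:1].c1cncc(C[CH:2]=[O:9])c1>>c1cncc(C[C@H:2]2[CH2:1][C:5]3=[C:3](CC3)[CH2:4][O:9]2)c1`, what is the barrier, and on what does its number depend?

In the diene `[CH2:1]=[C:5]1CC[C:3]1=[CH2:4]`, C1 and C4 are methylene ends, and they sit on C5 and C3, two neighbouring carbons of a four-membered ring. In the aldehyde `[O:9]=[CH:2]Cc1cccnc1`, C2 is the carbonyl carbon and O9 its oxygen, and C2 carries a methylene group linked to a pyridine ring. C1-C2 forms, and C4-O9 forms. C1-C5 drops to a single bond, C3-C4 drops to a single bond, C2-O9 drops to a single bond, and C5-C3 rises to a double bond. At the transition state the reacting atoms form a ring of six atoms, exo.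

The step drawn here, read from left to right, is a hetero-Diels-Alder reaction of a diene with a heterodienophile.

From these structures one would expect the small ring to keep the diene ready for the cyclic transition state at no conformational cost. The forecaster reasoned that the aldehyde carried no activating group and that its carbonyl pi bond was strong. It expected a barrier above that of an all-carbon cycloaddition of an activated dienophile. The forecaster reasoned that two sigma bonds replacing two pi bonds should make the step run downhill. It expected the gain to be tempered by the new double bond inside the four-membered ring and by the loss of the carbonyl pi bond.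

To put numbers on the step, unless something else is named, barriers are counted from the separated molecules and given in electronic energy, in the gas phase, at ωB97M-V/def2-TZVP//B3LYP-D3(BJ)/def2-SVP. The calculation gives a barrier of 23.8 kcal/mol at ωB97M-V/def2-TZVP//B3LYP-D3(BJ)/def2-SVP in the gas phase, in electronic energy, above the separated molecules. The blind forecast of 28.0 kcal/mol for the barrier in electronic energy above the separated molecules at ωB97M-V/def2-TZVP//B3LYP-D3(BJ)/def2-SVP in the gas phase was 4.2 kcal/mol too high.

Now the kind of energy. Zero-point energy comes in with a barrier of 26.2 kcal/mol at ωB97M-V/def2-TZVP//B3LYP-D3(BJ)/def2-SVP in the gas phase, in electronic energy with zero-point energy, above the separated molecules. For enthalpy the figure is a barrier of 25.2 kcal/mol at ωB97M-V/def2-TZVP//B3LYP-D3(BJ)/def2-SVP in the gas phase, in enthalpy, above the separated molecules.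

The free energy of activation is the free-energy difference between the saddle point and the separated molecules at a chosen temperature and standard state. The harmonic treatment gives a barrier of 39.8 kcal/mol at ωB97M-V/def2-TZVP//B3LYP-D3(BJ)/def2-SVP in the gas phase, in free energy (harmonic, 1 atm), above the separated molecules. The treatment of low modes gives a barrier of 40.3 kcal/mol at ωB97M-V/def2-TZVP//B3LYP-D3(BJ)/def2-SVP in the gas phase, in free energy (low modes after Grimme, 1 atm), above the separated molecules. The other standard state gives a barrier of 37.9 kcal/mol at ωB97M-V/def2-TZVP//B3LYP-D3(BJ)/def2-SVP in the gas phase, in free energy (harmonic, 1 M), above the separated molecules and a barrier of 38.4 kcal/mol at ωB97M-V/def2-TZVP//B3LYP-D3(BJ)/def2-SVP in the gas phase, in free energy (low modes after Grimme, 1 M), above the separated molecules.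

Next, the level of theory. Side by side, on the geometries optimised at B3LYP-D3(BJ)/def2-SVP, the saddle point's and those of the minima on both sides, the barrier in electronic energy above the separated molecules in the gas phase comes to 18.0 kcal/mol at B3LYP-D3(BJ)/def2-SVP, 23.7 kcal/mol at M06-2X/def2-TZVP, 24.5 kcal/mol at ωB97X-D/def2-TZVP and 23.8 kcal/mol at ωB97M-V/def2-TZVP. Against the geometry's own level, from B3LYP-D3(BJ)/def2-SVP to M06-2X/def2-TZVP//B3LYP-D3(BJ)/def2-SVP the barrier, counted from the separated molecules, rises by 5.7 kcal/mol; both barriers are in electronic energy in the gas phase. In the same comparison, from B3LYP-D3(BJ)/def2-SVP to ωB97X-D/def2-TZVP//B3LYP-D3(BJ)/def2-SVP the barrier, counted from the separated molecules, rises by 6.5 kcal/mol; both barriers are in electronic energy in the gas phase.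

Solvent comes at the end of the list. For toluene, going from the gas phase to a conductor-like polarizable continuum model of toluene at B3LYP-D3(BJ)/def2-SVP, in electronic energy, raises the barrier, counted from the separated molecules, by 1.4 kcal/mol, and going from the gas phase to the SMD (solvation model based on density) continuum model of toluene at B3LYP-D3(BJ)/def2-SVP, in electronic energy, raises the barrier, counted from the separated molecules, by 1.3 kcal/mol. For acetonitrile, going from the gas phase to a conductor-like polarizable continuum model of acetonitrile at B3LYP-D3(BJ)/def2-SVP, in electronic energy, raises the barrier, counted from the separated molecules, by 2.6 kcal/mol, and going from the gas phase to the SMD (solvation model based on density) continuum model of acetonitrile at B3LYP-D3(BJ)/def2-SVP, in electronic energy, raises the barrier, counted from the separated molecules, by 2.4 kcal/mol.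

The step leads to the product `c1cncc(C[C@H]2CC3=C(CC3)CO2)c1`. The path has a -15.2 kcal/mol reaction energy at B3LYP-D3(BJ)/def2-SVP in the gas phase, in electronic energy, between the minima at the two ends of the path. It also has a -18.4 kcal/mol reaction energy at ωB97M-V/def2-TZVP//B3LYP-D3(BJ)/def2-SVP in the gas phase, in electronic energy, between the minima at the two ends of the path. The step has a -25.1 kcal/mol reaction energy at ωB97M-V/def2-TZVP//B3LYP-D3(BJ)/def2-SVP in the gas phase, in electronic energy, between the separate, relaxed molecules of the two sides. The blind forecast of -14.0 kcal/mol for the reaction energy in electronic energy between the separate, relaxed molecules of the two sides at ωB97M-V/def2-TZVP//B3LYP-D3(BJ)/def2-SVP in the gas phase was 11.1 kcal/mol too high.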